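A first look falls on the drawn reaction, `C/[CH:2]=[CH:7]/[CH2:9][O:8]/[CH:1]=[CH:5]/c1ccc(C#N)cc1>>C[C@H:2]([CH:7]=[CH2:9])[C@H:5](c1ccc(C#N)cc1)[CH:1]=[O:8]`. The forecaster pictured a six-membered cyclic array in which all the changes would run in one concerted shift.

The labels make that array easy to trace. The ether oxygen O8 is bonded to C9 on one side and to C1 on the other. C1 is double-bonded to C5, and C5 carries the aryl ring with its para cyano group. C9 is a methylene carbon joined to C7, C7 is double-bonded to C2, and C2 carries a methyl group. The chain therefore runs C5, C1, O8, C9, C7, C2, so a bond between the ends C5 and C2 closes a ring of six atoms. In the product, C5 carries the aryl ring and the aldehyde carbon C1, while C2 carries the methyl group and the vinyl carbon C7. The bond C5-C2 forms and O8-C9 breaks. C1-O8 rises to a double bond, the carbonyl of the aldehyde, and C9-C7 rises to a double bond, the terminal alkene. C5-C1 drops to a single bond, and C7-C2 drops to a single bond.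

The step drawn here, read from left to right, is a Claisen-type [3,3]-sigmatropic rearrangement of an allyl vinyl or allyl aryl ether, sulfide or amine.

The forecaster reasoned that the ether would have to break a strong carbon-oxygen bond. It thought that this breaking would get under way while the new bond was still little developed. The forecaster expected O8-C9 to be stretched past its normal length, and it expected C5-C2 to be still long. The methyl group on C2 should be a mild hindrance at the bond-forming carbon and should lengthen the forming bond slightly. The aryl group on C5 was thought to offset the loss of conjugation between the ring and the double bond of the ether. The forecaster judged that the aryl group should lower the barrier by more than the extra substitution should raise it. That balance should give a barrier somewhat below that of an unsubstituted ether. The forecaster concluded that the two lengths would make the transition state central.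

Now the energies. For these, unless something else is named, barriers are counted from the minimum at the reactant end of the path and given in electronic energy, in the gas phase, at ωB97M-V/def2-TZVP//B3LYP-D3(BJ)/def2-SVP. The calculation gives a barrier of 30.2 kcal/mol above the minimum at the reactant end of the path, in electronic energy at ωB97M-V/def2-TZVP//B3LYP-D3(BJ)/def2-SVP in the gas phase. The blind forecast of 26.5 kcal/mol for the barrier in electronic energy above the minimum at the reactant end of the path at ωB97M-V/def2-TZVP//B3LYP-D3(BJ)/def2-SVP in the gas phase came out 3.7 kcal/mol too low. The overall step comes with a reaction energy of -12.7 kcal/mol between the minima at the two ends of the path, in electronic energy at ωB97M-V/def2-TZVP//B3LYP-D3(BJ)/def2-SVP in the gas phase.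

The geometry comes next. In the calculation the transition state has the chair shape: its ring of six reacting atoms lies roughly as in the chair form of cyclohexane. This saddle point has a single imaginary frequency of 340i cm-1. Of the stretching of the two forming and breaking bonds in the imaginary mode, O8-C9 makes up 64%. The bond that breaks starts in the ether with O8-C9 at 1.43 Å at the reactant end of the path. The optimised saddle point has O8-C9 at 2.04 Å at the transition state. The forecast of 1.95 Å for O8-C9 came out 0.09 Å too short, which counts as a hit. The bond that forms appears in the saddle point with C5-C2 at 2.45 Å; the forecast of 2.35 Å for C5-C2 came out 0.10 Å too short, which counts as a hit. The aldehyde at the other end of the path carries C5-C2 at 1.55 Å at the product end of the path.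

Lengths alone leave open how far each bond has travelled, and bond orders and charges take up that question. Here by bond order is meant the Wiberg bond order in the IAO basis, by charge the IAO charge, at B3LYP-D3(BJ)/def2-SVP. The two bonds that break and form appear as O8-C9 with a bond order of 0.33 at the transition state and C5-C2 with a bond order of 0.26. On the side of the future carbonyl stand C1-O8 with a bond order of 1.48 and C5-C1 with a bond order of 1.40. On the side of the future terminal alkene stand C9-C7 with a bond order of 1.45 and C7-C2 with a bond order of 1.49.

The atoms of the breaking bond begin with a charge of -0.31 e on O8 at the reactant end of the path and a charge of -0.04 e on C9. They arrive at a charge of -0.42 e on O8 at the transition state and a charge of -0.14 e on C9. The atoms of the forming bond begin with a charge of -0.21 e on C5 at the reactant end of the path and a charge of -0.11 e on C2. They arrive at a charge of -0.19 e on C5 at the transition state and a charge of -0.04 e on C2.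

Progress along the path can be put in percentages. O8-C9 has made 64% of its change in bond order, and C5-C2 has made 27% of its change in bond order. At the transition state, O8-C9 is further along than C5-C2, and along the path O8-C9 changes before C5-C2. On average the two forming and breaking bonds stand at 45% of their change in bond order at the transition state. On the position of the saddle point between the two ends, the blind forecast that the transition state would be central holds: the transition state is central.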